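Let us look at what the forecaster has on the board: the drawn structures and the bonds that change, and no computed number at all. Here is the reaction: `O1C(CCN[C@@H]([C@H](O)C)[C@@]([NH2+:2]CCC)([O-:6])OCC(F)(F)F)OCC(C1)(C)C.c1[nH:7][c:5](ccc1)=[O:10]>>C(F)(F)(CO[C@@]([NH:2]CCC)([C@@H](NCCC1OCC(CO1)(C)C)[C@@H](C)O)[OH:6])F.c1c[n:7][c:5]([OH:10])cc1`.

On the left, N2 bears H2 and a positive charge, and O6 bears a negative charge. Both sit on one tetrahedral carbon, which also carries the trifluoroethoxy group. Beside this molecule stands the pyridone, with H7 on the ring nitrogen N7 and O10 on C5. On the right, O6 bears the former H7 and O10 bears the former H2. Two bonds form, O6-H7 and H2-O10, and two break, N2-H2 and N7-H7. The step is a proton relay by way of 2-pyridone that turns a zwitterionic tetrahedral adduct into the neutral one.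

What would someone reason from these pictures alone? The forecaster reasoned that the separated charges on the left would be very costly. It argued that O6 should be strongly basic. It expected N7-H7 to be stretched by a strong contact to O6, and it expected H2 to be bound to O10 in like manner. The forecaster concluded that the reactant should lie in a shallow minimum. It expected a very small electronic barrier. It reasoned that the loss of zero-point energy in the two stretching modes should reduce the barrier further. The forecaster expected H7 to move first because O6 should be the strongest base present. It judged that the pyridone should be the better acid, which is probably mistaken, as an ammonium group like that at N2 is normally more acidic. It reasoned that the transition state should be early, and that the stretched N7-H7 should offset this. It expected H7 to lie close to the midpoint between N7 and O6, slightly nearer to N7.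

Before we write any energy on the board, we should say where our values come from. OrbMol v2 (a neural network potential) yielded energies and coordinates. Barriers count from the path's first minimum, as gas-phase free energy (Grimme's treatment of low modes, at 298 K and 1 atm); in that minimum the molecules form a single complex.

For the step as a whole we have a reaction energy of -1.4 kcal/mol from the first minimum to the last, where the products lie together as one complex. Next comes a barrier that comes to 1.3 kcal/mol. The blind guess of 2.5 kcal/mol for the barrier lay 1.2 kcal/mol too high. A single conformer and arrangement of the partners was followed, and a lower one may exist.

Now we turn to the atoms, beginning with H2. In the reactant we find an N2-H2 separation of 1.04 Å at the start of the path. The saddle point has an N2-H2 separation of 1.11 Å in the transition state and an H2-O10 distance of 1.47 Å in the transition structure. In the product we find H2-O10 at 1.01 Å at the path's product end.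

We also want to say how far each bond has changed. Bond orders are Wiberg values, by GFN2-xTB. Around H2, the saddle point shows a bond order of 0.67 for N2-H2 in the transition structure and a bond order of 0.21 for H2-O10. On the ring of the pyridone we read a bond order of 1.40 for O10-C5.

Now H7. The reactant has N7-H7 at 1.05 Å at the path's start, and the product has O6-H7 measuring 1.00 Å at the path's product end. The saddle point carries a bond order of 0.34 for N7-H7 at the saddle point and a bond order of 0.53 for O6-H7. On the nitrogen side, the computed structure has N7-H7 at 1.37 Å in the transition state. The forecast of 1.22 Å for N7-H7 came out 0.15 Å too short. On the oxygen side, we read an O6-H7 distance of 1.14 Å at the transition state. The forecast of 1.29 Å for O6-H7 ended up 0.15 Å too long. The potential mimics ωB97M-V/def2-TZVPD. A correction fitted to DFT on similar steps lowered the energy of the saddle point by three tenths of a kcal/mol.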